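`[Pd:4]([CH2:3][CH2:1]c1cnc(cc1)NC(CSc1ccc(cc1)NC(CCCl)=O)=O)(<-[P:2](C(C)(C)C)(C(C)(C)C)c1c(-c2ccccc2)cccc1)[Cl:5]`

The long arm on C1 stays the same on both sides of the step: a pyridine ring, an amide, a thioether, a benzene ring, and another amide ending in a chloroethyl group. Nothing in that arm takes part, and I can leave it alone from here on.

Here is the step: `[Pd:4]([CH2:3][CH2:1]c1cnc(cc1)NC(CSc1ccc(cc1)NC(CCCl)=O)=O)(<-[P:2](C(C)(C)C)(C(C)(C)C)c1c(-c2ccccc2)cccc1)[Cl:5]>>[PdH:4]<-1(<-[P:2](c2ccccc2-c2ccccc2)(C(C)(C)C)C(C)(C)C)(<-[CH2:3]=[CH:1]1c1ccc(NC(=O)CSc2ccc(NC(CCCl)=O)cc2)nc1)[Cl:5]`. The origin of the energies and geometries is a neural network potential named OrbMol v2. The ligands on Pd4 at the start include a biphenylyl di-tert-butylphosphine and chloride. In the drawing Pd4 carries C3, and C1 is the next carbon along, holding H1 and the pyridine ring. The step is the loss of a beta hydrogen from a palladium alkyl to the metal. By the drawing, Pd4-H1 forms, and C1-H1 breaks; C1 joins Pd4 as part of the bound alkene.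

The drawing leaves some things open. Does Pd4 already hold H1 in the starting form? The drawing omits it, but at the start H1 and C1 are already held by Pd4, an agostic contact. Which groups face each other across Pd4? On Pd4, C3 lies opposite P2 at the start and the former H1 opposite Cl5 at the end; rearranged forms were left out. How far has H1 left C1 at the top of the barrier?

In the starting form C1-H1 is 1.23 Å, at the top of the barrier 1.61 Å. Pd4-H1 goes from 1.54 Å at the top of the barrier to 1.50 Å in the final form. Now the triangle of Pd4, C1 and H1. In the starting form Pd4-C1 is 2.28 Å, at the top of the barrier 2.26 Å. At the top of the barrier the angle C1-H1-Pd4 is 91°, in the final form 66°. Next, the two carbons that end up as the alkene. C3-C1 goes from 1.47 Å through 1.40 Å at the top of the barrier to 1.36 Å. At the top of the barrier Pd4-C3 is 2.13 Å; it is 2.01 Å in the starting form and 2.29 Å in the final form. Last, the two ligands that stay on the metal throughout. Pd4-P2 passes from 2.42 Å through 2.35 Å at the top of the barrier to 2.31 Å. At the top of the barrier Pd4-Cl5 stands at 2.40 Å; it is 2.36 Å in the starting form and 2.45 Å in the final form.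

That leaves the energies, and first a note on where they come from. OrbMol v2 aims to copy ωB97M-V/def2-TZVPD, and a small network taught at that level on similar steps corrected the electronic energies. One caveat goes in the margin here: zero-point energy is left out of the electronic energies, and a hydrogen moves in this step. Counting starts at the starting minimum, in gas-phase electronic energy. Going from start to end, the step has to cross a barrier of 1.2 kcal/mol. One starting conformer stands behind the barrier. The end lies 5.0 kcal/mol below the start. One barrier of the step, forward or back, is near the error of the method. Only this one step of the cycle was calculated.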